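When someone quotes "the barrier" of this step, which number do they mean?

Let us take it slowly and start with the bonds, reading the step as drawn: `CC(=O)N(C)[CH:2]=[CH2:7].C[C:10](=[O:9])[O:4][OH:6]>>CC(=O)N(C)[C@@H:2]1[CH2:7][O:6]1.C[C:10]([OH:9])=[O:4]`. C7-O6 and C2-O6 are new bonds, and H6-O9 forms as well, while O6-H6 and O6-O4 break. C7-C2 drops to a single bond, O4-C10 rises to a double bond, and C10-O9 drops to a single bond. C2 carries the nitrogen, and C7 is the methylene end. The product `CC(=O)N(C)[C@@H]1CO1` carries a three-membered ring, and the other product is `CC(=O)O`.

As drawn, from left to right, this step is an epoxidation of an alkene by a peracid (the Prilezhaev reaction).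

That leaves several open questions. How high does the saddle point of this step stand? Counted from what, and in which kind of energy? If the structures stay the same and only the method changes, how far does the number move? And where does the step end?

A barrier is an energy gap between the saddle point and a chosen zero, so the convention comes before any number. Electronic energy is the energy of a fixed structure, with nothing added for its vibrations. For everything that comes next, barriers are counted from the separated molecules; unless something else is named they are given in electronic energy, in the gas phase, at ωB97M-V/def2-TZVP//B3LYP-D3(BJ)/def2-SVP.

This step then has a barrier in electronic energy above the separated molecules at ωB97M-V/def2-TZVP//B3LYP-D3(BJ)/def2-SVP in the gas phase that comes to 20.6 kcal/mol.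

Now let us change one thing only: several methods have been applied to one and the same set of structures. Keeping the structures of the saddle point and of the minima on both sides as B3LYP-D3(BJ)/def2-SVP gave them, the barrier in electronic energy above the separated molecules in the gas phase is 7.8 kcal/mol at B3LYP-D3(BJ)/def2-SVP, 11.8 kcal/mol at B3LYP/6-31G(d), 24.1 kcal/mol at M06-2X/def2-TZVP, 12.1 kcal/mol at PBE0-D3(BJ)/def2-SVP and 20.6 kcal/mol at ωB97M-V/def2-TZVP.

Every one of those numbers belongs to the same saddle point. Each can also be set beside the number from the method that made the structures, so take those comparisons singly. For the first pair, in electronic energy in the gas phase, the change from B3LYP-D3(BJ)/def2-SVP to B3LYP/6-31G(d)//B3LYP-D3(BJ)/def2-SVP raises the barrier, counted from the separated molecules, by 4.0 kcal/mol. For the second pair, in electronic energy in the gas phase, the change from B3LYP-D3(BJ)/def2-SVP to M06-2X/def2-TZVP//B3LYP-D3(BJ)/def2-SVP raises the barrier, counted from the separated molecules, by 16.3 kcal/mol. For the third pair, in electronic energy in the gas phase, the change from B3LYP-D3(BJ)/def2-SVP to PBE0-D3(BJ)/def2-SVP//B3LYP-D3(BJ)/def2-SVP raises the barrier, counted from the separated molecules, by 4.3 kcal/mol.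

What remains is the question of where the step leads. The path ends with a reaction energy in electronic energy between the minima at the two ends of the path at ωB97M-V/def2-TZVP//B3LYP-D3(BJ)/def2-SVP in the gas phase that comes to -48.8 kcal/mol. Beside it stands a reaction energy in electronic energy between the minima at the two ends of the path at B3LYP-D3(BJ)/def2-SVP in the gas phase that comes to -47.6 kcal/mol.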